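Read from the structures as drawn, the diazo compound `CN(C)C(=O)[CH:9]=[N+:4]=[N-:7]` carries a dimethylamide group on C9, the carbon that is doubly bonded to N4, and N4 in turn is doubly bonded to the terminal N7; N4 bears the formal positive charge and N7 the negative one. Its partner, `NC(=O)[CH:6]=[CH2:3]`, has a primary amide group on C6 and an unsubstituted methylene end at C3. In the product `CN(C)C(=O)[C@@H:9]1[N:4]=[N:7][CH2:3][C@H:6]1C(N)=O` a five-membered ring has closed, with the two amide groups on neighbouring ring carbons. C9-C6 forms, and N7-C3 forms as well. C9-N4 drops to a single bond, and C6-C3 drops to a single bond.

At the saddle point the reacting atoms C9, N4, N7, C3 and C6 form a ring of five atoms. How high does this saddle point lie above the two molecules, and how does the answer depend on the level that is asked?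

One convention must be fixed beforehand: the level is B3LYP-D3(BJ)/def2-SVP in the gas phase and the energies are given in electronic energy, unless something else is named; a barrier is counted from the separated molecules. All structures, the saddle point and the minima on both sides, were optimised there, and every other level enters as a single point on those structures. For the geometry's own level the result is an 8.0 kcal/mol barrier in electronic energy above the separated molecules at B3LYP-D3(BJ)/def2-SVP in the gas phase. The accompanying quantity for the whole step is a reaction energy in electronic energy between the separate, relaxed molecules of the two sides at B3LYP-D3(BJ)/def2-SVP in the gas phase that comes to -36.0 kcal/mol.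

What remains once the dispersion term is left out? The answer is a 17.3 kcal/mol barrier in electronic energy above the separated molecules at B3LYP/def2-SVP//B3LYP-D3(BJ)/def2-SVP in the gas phase. On that term itself, at B3LYP-D3(BJ)/def2-SVP, in electronic energy, the D3(BJ) dispersion term lowers the barrier, counted from the separated molecules, by 9.2 kcal/mol.

Next in the series, with the basis set kept, the calculation yields a 12.4 kcal/mol barrier in electronic energy above the separated molecules at ωB97X-D/def2-SVP//B3LYP-D3(BJ)/def2-SVP in the gas phase. As for the shift, set against B3LYP-D3(BJ)/def2-SVP, ωB97X-D/def2-SVP//B3LYP-D3(BJ)/def2-SVP raises the barrier, counted from the separated molecules, by 4.3 kcal/mol, both in electronic energy in the gas phase. The step as a whole has a reaction energy in electronic energy between the separate, relaxed molecules of the two sides at ωB97X-D/def2-SVP//B3LYP-D3(BJ)/def2-SVP in the gas phase that comes to -42.6 kcal/mol.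

What does the other basis set in this series give? The single points return a 16.7 kcal/mol barrier in electronic energy above the separated molecules at ωB97X-D/def2-TZVP//B3LYP-D3(BJ)/def2-SVP in the gas phase. They also return a reaction energy in electronic energy between the separate, relaxed molecules of the two sides at ωB97X-D/def2-TZVP//B3LYP-D3(BJ)/def2-SVP in the gas phase that comes to -36.4 kcal/mol. For the barrier, set against B3LYP-D3(BJ)/def2-SVP, ωB97X-D/def2-TZVP//B3LYP-D3(BJ)/def2-SVP raises the barrier, counted from the separated molecules, by 8.7 kcal/mol, both in electronic energy in the gas phase.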